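`Fc1ccccc1[C:5]#[N+:6][S-:4].CS[CH:7]=[CH2:2]>>CS[C@@H:7]1[C:5](c2ccccc2F)=[N:6][S:4][CH2:2]1`

`N#CC[C:5]#[N+:6][S-:4].CS[CH:7]=[CH2:2]>>CS[C@H:7]1[C:5](CC#N)=[N:6][S:4][CH2:2]1`

The two reactions drawn here belong to one class: read from left to right, each is a 1,3-dipolar cycloaddition of a nitrile sulfide to an alkene.

The 2-fluorophenyl member and the cyanomethyl member share one alkene, methyl vinyl sulfide, and one reacting chain of three atoms on the other partner. The alkene has a terminal methylene carbon, C2, and an inner carbon, C7, which carries the methylthio group. In the other partner, a carbon, C5, is triple-bonded to a positively charged nitrogen, N6, and that nitrogen carries a negatively charged sulfur, S4. Two bonds form in both reactions: C5-C7 and S4-C2. C7-C2 drops to a single bond, and C5-N6 is drawn as a double bond in the product. Every atom of both partners ends up in the product. The one change from one member to the other is the group on C5, an atom that gains a bond. In the 2-fluorophenyl member, that group is a benzene ring with fluorine on the carbon next to the point of attachment. In the cyanomethyl member, it is a methylene carbon bearing a cyano group. Each product is a five-membered ring of one sulfur, one nitrogen and three carbons. Going round it, S4 is bonded to N6, N6 to C5, C5 to C7, C7 to C2, and C2 back to S4. The changed group stays on C5, and the methylthio group stays on C7.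

Each structure is the one optimised in the gas phase, with the solvent model added by a single-point calculation; no lower barrier is named where the two lie within 1.0 kcal/mol; all barriers here are electronic energies from one level, B3LYP-D3(BJ)/def2-SVP; a barrier means, for both members, the height above the separated molecules.

The 2-fluorophenyl member's barrier stands at 6.1 kcal/mol and the cyanomethyl member's at 2.1 kcal/mol in the gas phase; between the two lies a gap of 4.0 kcal/mol, the cyanomethyl member being the lower.

The barriers in a conductor-like polarizable continuum model of acetonitrile are 9.6 kcal/mol for the 2-fluorophenyl member and 6.0 kcal/mol for the cyanomethyl member, a gap of 3.6 kcal/mol with the cyanomethyl member as the lower.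

Between the gas phase and the conductor-like model of acetonitrile the two barriers move by +3.5 kcal/mol (the 2-fluorophenyl member) and +3.9 kcal/mol (the cyanomethyl member): the gap (the cyanomethyl member's barrier less the 2-fluorophenyl member's) goes from -4.0 kcal/mol to -3.6 kcal/mol and so moves by 0.4 kcal/mol.

Across 522 counted pairs of 364 reactions in this class, a gap moves by 0.6 kcal/mol in the median where a barrier moves by 2.9 kcal/mol (sizes alone), and by 1.2 kcal/mol or less in eight pairs of ten; counted over the 284 pairs whose gap is called in the gas phase: the same order in the conductor-like model of acetonitrile in 235, the other order in 1, too close to call in 48; this pair is among those counted.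

As for a further pair of this class, carry the gap over from the gas phase to the conductor-like model of acetonitrile unchanged and allow 1.2 kcal/mol, which covers eight cases of ten; a barrier by itself moves by 2.9 kcal/mol in the median, at least twice as far as a gap (0.6 kcal/mol); these numbers leave aside how near the continuum model comes to the truth.

This pair's gap moves by 0.4 kcal/mol, within the allowance of 1.2 kcal/mol; the pair's order holds: the cyanomethyl member has the lower barrier in the gas phase and in the conductor-like model of acetonitrile.

How often such an estimate holds was counted on some computed cases of the class; for further cases it may hold less often.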